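The bonds to make and break in `CC(C)(C)O/[C:4](=[C:1](\C)[CH3:5])[CH:9]=[O:8]>>CC(C)(C)O/[C:4]([C:1](C)=[CH2:5])=[CH:9]/[OH:8]` are plain enough: H5-O8 forms and H5-C5 breaks. The hydrogen H5 leaves the methyl carbon C5 and lands on the carbonyl oxygen O8. Reading along the chain from C5 to O8 gives the rest of the drawn change: C5-C1 rises to a double bond, C1-C4 drops to a single bond, C4-C9 rises to a double bond and C9-O8 drops to a single bond. The tert-butoxy group stays on C4 throughout, and the other methyl group stays on C1.

As drawn, from left to right, this step is a [1,5] sigmatropic shift of hydrogen from a methyl group, cis to the carbonyl group, to the oxygen of an enone or enal, giving a dienol.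

Anyone planning to make this dienol has practical questions. How high is the barrier for carrying H5 across to O8? What reaction energy comes with it? And how much do those figures shift when the level of theory is swapped?

The saddle point and the minima on both sides were optimised at B3LYP-D3(BJ)/def2-SVP in gas phase, and every other level here is a single point on those structures. Unless something else is named, an energy here is an electronic energy at B3LYP-D3(BJ)/def2-SVP in the gas phase and a barrier is counted from the reactant at its lowest located minimum. The starting figure from the calculation is a barrier of 27.9 kcal/mol at B3LYP-D3(BJ)/def2-SVP in the gas phase, in electronic energy, above the reactant at its lowest located minimum. Beside it stands a 12.6 kcal/mol reaction energy at B3LYP-D3(BJ)/def2-SVP in the gas phase, in electronic energy, between the reactant and the product, each at its lowest located minimum.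

Now the structures stay as they are and only the scoring changes. A first rescoring brings a barrier of 31.4 kcal/mol at B3LYP/6-31G(d)//B3LYP-D3(BJ)/def2-SVP in the gas phase, in electronic energy, above the reactant at its lowest located minimum. The two ends of the step are then separated by a 16.7 kcal/mol reaction energy at B3LYP/6-31G(d)//B3LYP-D3(BJ)/def2-SVP in the gas phase, in electronic energy, between the reactant and the product, each at its lowest located minimum. With B3LYP-D3(BJ)/def2-SVP as the reference, B3LYP/6-31G(d)//B3LYP-D3(BJ)/def2-SVP gives a barrier, counted from the reactant at its lowest located minimum, that is 3.5 kcal/mol higher, in electronic energy in the gas phase.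

The next level keeps that basis set and brings a barrier of 31.5 kcal/mol at B3LYP-D3(BJ)/6-31G(d)//B3LYP-D3(BJ)/def2-SVP in the gas phase, in electronic energy, above the reactant at its lowest located minimum. Its figure for the two ends is a 16.4 kcal/mol reaction energy at B3LYP-D3(BJ)/6-31G(d)//B3LYP-D3(BJ)/def2-SVP in the gas phase, in electronic energy, between the reactant and the product, each at its lowest located minimum. With B3LYP-D3(BJ)/def2-SVP as the reference, B3LYP-D3(BJ)/6-31G(d)//B3LYP-D3(BJ)/def2-SVP gives a barrier, counted from the reactant at its lowest located minimum, that is 3.6 kcal/mol higher, in electronic energy in the gas phase.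

Back on the basis set of the geometry's own level, a different functional brings a barrier of 29.9 kcal/mol at ωB97X-D/def2-SVP//B3LYP-D3(BJ)/def2-SVP in the gas phase, in electronic energy, above the reactant at its lowest located minimum. For the two ends it has a 12.8 kcal/mol reaction energy at ωB97X-D/def2-SVP//B3LYP-D3(BJ)/def2-SVP in the gas phase, in electronic energy, between the reactant and the product, each at its lowest located minimum. With B3LYP-D3(BJ)/def2-SVP as the reference, ωB97X-D/def2-SVP//B3LYP-D3(BJ)/def2-SVP gives a barrier, counted from the reactant at its lowest located minimum, that is 2.0 kcal/mol higher, in electronic energy in the gas phase.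

Last comes a third functional with a basis set of its own, which brings a barrier of 26.4 kcal/mol at PBE0-D3(BJ)/def2-TZVP//B3LYP-D3(BJ)/def2-SVP in the gas phase, in electronic energy, above the reactant at its lowest located minimum. The two ends now stand at a 10.9 kcal/mol reaction energy at PBE0-D3(BJ)/def2-TZVP//B3LYP-D3(BJ)/def2-SVP in the gas phase, in electronic energy, between the reactant and the product, each at its lowest located minimum. With B3LYP-D3(BJ)/def2-SVP as the reference, PBE0-D3(BJ)/def2-TZVP//B3LYP-D3(BJ)/def2-SVP gives a barrier, counted from the reactant at its lowest located minimum, that is 1.5 kcal/mol lower, in electronic energy in the gas phase.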